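`C/[N:8]=[N+:2](\C)[N-:4]C(=O)C(F)(F)F.CO[C:7](C)=[CH2:3]>>CO[C@@:7]1(C)[N:8](C)[N:2](C)[N:4](C(=O)C(F)(F)F)[CH2:3]1`

`CC(=O)[N-:4]/[N+:2](C)=[N:8]/C.CO[C:7](C)=[CH2:3]>>CO[C@:7]1(C)[N:8](C)[N:2](C)[N:4](C(C)=O)[CH2:3]1`

Each of the two reactions drawn here, read from left to right, is a 1,3-dipolar cycloaddition of an azimine to an alkene.

The trifluoroacetyl member and the acetyl member share one alkene and one azimine skeleton. The alkene has a methylene end, C3, double-bonded to C7, and C7 carries a methoxy group and a methyl group. The azimine is a chain of three nitrogen atoms, N8, N2 and N4: N8 bears a methyl group and is double-bonded to N2, the middle atom, which bears another methyl group and the formal positive charge; N4 holds the formal negative charge and a single bond to N2. In both members two bonds form, N8-C7 and N4-C3, so the two ends of the azimine join the two alkene carbons. N8-N2 drops to a single bond and C7-C3 drops to a single bond. The drawing shows no bond that breaks. The one group that is changed stands on N4, an atom that receives a new bond: a trifluoroacetyl group in the trifluoroacetyl member, an acetyl group in the acetyl member, each attached through its carbonyl carbon. The two groups differ at the carbon beyond the carbonyl, which bears three fluorine atoms in the trifluoroacetyl member and three hydrogen atoms in the acetyl member. Each product is a neutral saturated five-membered ring of three nitrogen atoms and two carbon atoms. Its ring path runs N4, N2, N8, C7, C3 and back to N4, with the methoxy and methyl groups on C7, a methyl group each on N8 and N2, and the acyl group on N4.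

The level B3LYP-D3(BJ)/def2-SVP and the gas phase apply to every barrier here; a gap is called only where it is larger than 1.0 kcal/mol; both kinds of energy rest on the geometries computed at B3LYP-D3(BJ)/def2-SVP, and the harmonic frequencies are computed there too; both members' barriers are counted from the separated molecules; the free energies are for 298.15 K, each molecule taken as an ideal gas at 1 atm; the free energy, unlike the electronic energy, counts that two separate molecules give up free motion to reach one saddle point.

The trifluoroacetyl member's barrier stands at 7.8 kcal/mol and the acetyl member's at 9.7 kcal/mol in electronic energy; the gap is 1.9 kcal/mol, and the lower barrier is the trifluoroacetyl member's.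

In free energy the calculation gives 23.9 kcal/mol for the trifluoroacetyl member and 25.4 kcal/mol for the acetyl member; the trifluoroacetyl member's is the lower by 1.5 kcal/mol.

The change from electronic energy to free energy moves the trifluoroacetyl member's barrier by +16.1 kcal/mol and the acetyl member's by +15.7 kcal/mol: the gap (the acetyl member's barrier less the trifluoroacetyl member's) goes from +1.9 kcal/mol to +1.5 kcal/mol and so moves by 0.4 kcal/mol.

Among 192 counted pairs that 165 reactions of the class form, by size, the median move is 15.6 kcal/mol for a barrier and 0.5 kcal/mol for a gap, and eight gaps of ten move by 0.9 kcal/mol or less; the order that is called in electronic energy, in 120 pairs, stands in free energy in 101, is turned round in none and is too close to call in 19; the count takes in this pair too.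

Where a further pair of the class comes in, the gap in free energy is estimated as the gap in electronic energy, plus or minus 0.9 kcal/mol in eight cases of ten; against a gap's 0.5 kcal/mol, a barrier's own median move is 15.6 kcal/mol: twice as much or more; how true the harmonic treatment is lies outside these numbers.

With 0.4 kcal/mol, the move of this pair's gap lies within the allowance of 0.9 kcal/mol; the order of the two holds, with the trifluoroacetyl member the lower in electronic energy as in free energy.

How often such an estimate holds was counted on some computed cases of the class; for further cases it may hold less often.

With the geometries unchanged, a better level, ωB97M-V/def2-TZVP, gives electronic barriers of 17.8 kcal/mol for the trifluoroacetyl member and 18.3 kcal/mol for the acetyl member. By those values the two barriers are too close to rank. In free energy, by the same corrections as above, they become 33.9 kcal/mol for the trifluoroacetyl member and 34.0 kcal/mol for the acetyl member, so there the two barriers are too close to rank.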